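On the alkene of the reaction as drawn, `[N-:8]=[N+:5]=[O:2].CC(=O)OC[C:7]1=[CH:4]CCCC1>>CC(=O)OC[C@:7]12CCCC[C@H:4]1[O:2][N:5]=[N:8]2`, C7 carries a methylene group bearing an acetate ester and is also a member of the six-membered carbon ring, while C4, its partner in the double bond, carries one hydrogen and a ring methylene. The step drawn here, read from left to right, is a 1,3-dipolar cycloaddition of nitrous oxide to an alkene. Nitrous oxide, `[N-:8]=[N+:5]=[O:2]`, is drawn as a chain of three atoms with N8 at one end, O2 at the other and N5 between them; N8 bears the formal negative charge and N5 the formal positive charge. The alkene, `CC(=O)OC[C:7]1=[CH:4]CCCC1`, offers C4 and C7 as its reacting atoms. Two bonds form: O2-C4 joins the oxygen end to the hydrogen-bearing alkene carbon, and N8-C7 joins the terminal nitrogen to the carbon with the ester arm. C4-C7 drops to a single bond, and O2-N5 drops to a single bond. The product, `CC(=O)OC[C@:7]12CCCC[C@H:4]1[O:2][N:5]=[N:8]2`, has a new ring of O2, N5, N8, C7 and C4, fused to the carbon ring at C4-C7, and it carries no formal charges; C7 now has four neighbours other than hydrogen, among them N8. Electronic energies in the gas phase, barriers from the separated molecules; both levels on geometries from B3LYP-D3(BJ)/def2-SVP. At B3LYP-D3(BJ)/def2-SVP this step's barrier is 23.2 kcal/mol, at ωB97M-V/def2-TZVP 29.2 kcal/mol: a move by +6.0 kcal/mol. In its class the 284 steps computed alike have a median move of +5.4 kcal/mol; eight of ten of those steps lie between +4.5 kcal/mol and +6.1 kcal/mol: this step lies inside that span. For a next step computed alike expect the barrier at ωB97M-V/def2-TZVP within 0.9 kcal/mol of its barrier at B3LYP-D3(BJ)/def2-SVP plus the class's median: among the steps counted the allowance covered eight of ten or more. The bare distance between this step's two barriers is 6.0 kcal/mol; counting the median in, the sum is 28.6 kcal/mol, the distance 0.6 kcal/mol: within the allowance. The 284 steps counted do not include this step.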